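Question: what does replacing the 3-fluorophenyl group on the alkene by a 2-thienyl group do to the barrier and the transition state of this ring-forming addition?

Answer: the structures come first. In `[CH2:3]=[O+:1][O-:2].Fc1cccc([CH:8]=[CH2:5])c1>>Fc1cccc([C@H:8]2[CH2:3][O:1][O:2][CH2:5]2)c1` the 3-fluorophenyl group sits directly on C8, the inner carbon of the vinyl group, and C5 is the methylene end. The 2-thienyl member, `[CH2:3]=[O+:1][O-:2].c1csc([CH:8]=[CH2:5])c1>>c1csc([C@H:8]2[CH2:3][O:1][O:2][CH2:5]2)c1`, carries the 2-thienyl group on that same carbon, attached through the ring carbon next to sulfur. In the 3-fluorophenyl group the fluorine stands meta to the point of attachment. The partner `[CH2:3]=[O+:1][O-:2]` has C3 double-bonded to the positive O1, and O2 is its negative end. Two bonds form, C3-C8 and O2-C5, while C3-O1 and C8-C5 each drop to a single bond. The varied group therefore stands on an atom that gains a bond.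

The forecaster reasoned that the attacking molecule would act as an electrophile, so the filled orbital of the alkene should govern the barrier. The 2-thienyl ring was expected to feed density into the vinyl group and to raise that orbital. The fluorine would withdraw density inductively and would make C8 a poorer partner. The forecaster concluded that the 2-thienyl member would have the lower barrier, and it guessed a definite size for the gap.

What follows is electronic energy at ωB97M-V/def2-TZVP on geometries from B3LYP-D3(BJ)/def2-SVP in the gas phase wherever nothing else is named, with each barrier counted from the separated molecules. On the order of the two members, the blind forecast that the 2-thienyl member would have the lower barrier does not hold: the barrier in electronic energy above the separated molecules at ωB97M-V/def2-TZVP//B3LYP-D3(BJ)/def2-SVP in the gas phase for the 2-thienyl member, -2.5 kcal/mol, is higher than that for the 3-fluorophenyl member, -4.1 kcal/mol. The blind forecast of 2.5 kcal/mol for the gap by which the 2-thienyl member would lie below the other, both barriers taken in electronic energy above the separated molecules at ωB97M-V/def2-TZVP//B3LYP-D3(BJ)/def2-SVP in the gas phase, came out 4.1 kcal/mol too large. Stated from the 3-fluorophenyl side, the barrier in electronic energy above the separated molecules at ωB97M-V/def2-TZVP//B3LYP-D3(BJ)/def2-SVP in the gas phase of the 3-fluorophenyl member lies 1.6 kcal/mol below that of the 2-thienyl member.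

Each transition state comes next. The bonds to ask about are C3-C8, on the carbon that carries the varied group, and O2-C5, on the methylene end. The charges are IAO charges and the bond orders are of Wiberg's kind, in the IAO basis, at B3LYP-D3(BJ)/def2-SVP. O2-C5 and C3-C8 are about equally far along at the transition state of the 3-fluorophenyl member, and at the transition state of the 2-thienyl member, O2-C5 and C3-C8 are about equally far along. Along the path, the transition state is early in both members. Setting the two saddle points side by side, the two members are about the same in the mean share of their change in bond order that the two forming bonds have made, the charge on C3, the charge on O2, the charge on C8, the charge on C5 and the synchronicity, all at the transition state.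

Now the end of the step: the reaction energy in electronic energy between the separate, relaxed molecules of the two sides at ωB97M-V/def2-TZVP//B3LYP-D3(BJ)/def2-SVP in the gas phase for the 2-thienyl member, -67.7 kcal/mol, is higher than that for the 3-fluorophenyl member, -68.9 kcal/mol. For the same pair at the level of the geometries, the barrier in electronic energy above the separated molecules at B3LYP-D3(BJ)/def2-SVP in the gas phase for the 3-fluorophenyl member, -7.0 kcal/mol, is lower than that for the 2-thienyl member, -5.5 kcal/mol.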